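`O=[N+]([O-])c1ccc([C:3]#[N+:8][CH2-:2])cc1.FC(F)[C:4]#[CH:7]`

Study note. Reacting atoms as drawn: a para-nitrophenyl ring on C3, a difluoromethyl group on C4, two hydrogens on C2 and one hydrogen on C7. The step: `O=[N+]([O-])c1ccc([C:3]#[N+:8][CH2-:2])cc1.FC(F)[C:4]#[CH:7]>>O=[N+]([O-])c1ccc([C:3]2=[N:8][CH2:2][C:4](C(F)F)=[CH:7]2)cc1`.

The step drawn here, read from left to right, is a 1,3-dipolar cycloaddition of a nitrile ylide to an alkyne.

The left side holds two molecules. One of them, `[CH2-:2][N+:8]#[C:3]c1ccc([N+](=O)[O-])cc1`, is built on the chain C3, N8, C2: a carbon-nitrogen triple bond joins the aryl-bearing carbon to N8, which has a formal plus charge, and C2, a methylene carbon bonded to N8, has a formal minus charge. The other, `[CH:7]#[C:4]C(F)F`, is a terminal alkyne whose triple bond is C7-C4, with the hydrogen on C7 at the open end. The right side holds one molecule, `O=[N+]([O-])c1ccc([C:3]2=[N:8][CH2:2][C:4](C(F)F)=[CH:7]2)cc1`, whose ring has five atoms, four carbons and one nitrogen. Two bonds form: C3-C7 joins the aryl-bearing carbon to the hydrogen-bearing alkyne carbon, and C2-C4 joins the methylene carbon to the alkyne carbon that has the difluoromethyl group. No bond breaks outright. C7-C4, a triple bond in the alkyne, is drawn as a double bond in the product, and the carbon-nitrogen triple bond of the ylide is drawn as a double bond too. The formal charges on N8 and C2 are gone on the product side.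

Everything here is at B3LYP-D3(BJ)/def2-SVP in the gas phase, the geometries and harmonic frequencies too; throughout this class two molecules become one; a reaction energy here is the product side's energy less the reactant side's, taken between the separate, relaxed molecules of the two sides; free energies are for ideal gases at 298.15 K, each species at 1 atm. A correction of +19.3 kcal/mol leads from this step's reaction energy of -99.1 kcal/mol in electronic energy to -79.8 kcal/mol in free energy. The entropy term alone comes to +15.0 kcal/mol: the product is one molecule where two moved and turned freely, and that motion is now vibration; zero-point energy and thermal enthalpy make up the other +4.3 kcal/mol of the correction. Whatever the class, over 22,021 computed steps in which two molecules become one, the largest with 28 non-hydrogen atoms, +18.1 kcal/mol is the median correction, and from +16.1 kcal/mol to +19.7 kcal/mol lie four in five; without a class to go by, the estimate is the electronic reaction energy plus 18.1 kcal/mol, give or take 2.0 kcal/mol. That margin comes from the classes counted, most of them cycloadditions, and does not hold for every class: many steps that join two molecules add only about 15 kcal/mol. In this one class 296 steps are counted: median correction +19.5 kcal/mol, four fifths of them between +18.7 kcal/mol and +20.5 kcal/mol; the step told here stands inside that range. With the class known, add 19.5 kcal/mol to a further step's electronic reaction energy to get the one in free energy, with a margin of 1.0 kcal/mol, as far as that range reaches from the median; it is the correction's spread that the margin measures: how accurate the reaction energy is at this level is another matter. For this step the count of molecules alone leads to -81.0 kcal/mol, the calculation to -79.8 kcal/mol: a gap of 1.2 kcal/mol, inside the count's margin of 2.0 kcal/mol. With the class known, -99.1 kcal/mol plus 19.5 kcal/mol comes to -79.6 kcal/mol, which leaves 0.2 kcal/mol to the computed -79.8 kcal/mol, inside the class's margin of 1.0 kcal/mol; of the two the class's rule lands nearer.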